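On the left of `CN[NH2:4].[H]/N=[C:9](/C)[CH2:3]C>>C[CH3:3].[H]/N=[C:9](/C)[NH:4]NC`, N4 is a nitrogen end carrying H4, and the imine carbon C9 sits next to the methylene carbon C3.

What changes in this step is this: a carbon-hydrogen bond forms, a carbon-nitrogen bond forms, a carbon-carbon bond breaks and a hydrogen-nitrogen bond breaks; the class of this step holds steps that start from two molecules, taken from a public data set and computed anew, that share one pattern of such changes with it. Of a structure only the changing bonds, and which of them have an atom in common, decide on membership; 10 non-hydrogen atoms is the largest member's size.

What are the two molecules? One is methylhydrazine, a chain of two nitrogens. N4 stands at its end and bears H4 and one further hydrogen. Its nitrogen neighbour bears one hydrogen and a methyl group.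

The other molecule is an imine with a chain of four carbons. C9 is double-bonded to a nitrogen that carries one hydrogen, and it also bears a methyl group and C3. C3 is a methylene carbon with a methyl group on it.

Which atoms exchange partners? H4 leaves N4 for C3: N4-H4 breaks and C3-H4 forms. N4 takes the place of C3 on C9: C3-C9 breaks and C9-N4 forms. At the saddle point, C3, H4, N4 and C9 form a ring of four atoms.

What is new in the products? One product is ethane, which holds the new C3-H4 bond. The other holds the new C9-N4 bond: C9 bears N4 beside its imine nitrogen and its methyl group, and N4 bears one hydrogen and the nitrogen that carries the methyl group.

Measured from the separated molecules, the two barriers share one level, B3LYP-D3(BJ)/def2-SVP, which also gave geometries and harmonic frequencies; each gas counts as ideal, 1 atm, 298.15 K; in this class two molecules meet at the saddle point. The Gibbs free energy of activation is the electronic barrier plus the changes in zero-point energy and thermal enthalpy, plus the entropy term, which is minus the temperature times the change in entropy. This step's barrier is 72.1 kcal/mol in electronic energy and 81.4 kcal/mol in free energy: a correction of +9.3 kcal/mol. By itself the entropy term is +12.2 kcal/mol: two molecules that moved freely are one unit at the saddle point, and that motion is now vibration. Among 88 steps of this class the correction runs from +8.3 kcal/mol to +11.2 kcal/mol in four cases of five, with +9.7 kcal/mol as its median; the step told here lies inside that range. With only the electronic barrier of a further step in hand: add 9.7 kcal/mol, keep 1.5 kcal/mol as margin; at least four of five counted steps lay inside. On this step the rule predicts 81.8 kcal/mol, the calculation finds 81.4 kcal/mol, 0.4 kcal/mol away, inside the margin. With the geometries unchanged, a better level, ωB97M-V/def2-TZVP, gives this step an electronic barrier of 80.4 kcal/mol.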